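Exam question: for the step `C[N:10]=[C:4]=[N:1]c1ccc(C(F)(F)F)cc1.[O:2]=[CH:6][OH:7]>>C/[N:10]=[C:4](/[NH:1]c1ccc(C(F)(F)F)cc1)[O:2][CH:6]=[O:7]`, which bonds change, how far has each come at the transition state, and how high is the barrier?

N1-H7 and C4-O2 have to form, and O7-H7 has to break. As drawn, from left to right, this step is an addition of a carboxylic acid to a carbodiimide over a ring of six, giving the O-acylisourea. Partner A is `C[N:10]=[C:4]=[N:1]c1ccc(C(F)(F)F)cc1`, which bears N1, C4 and N10, and partner B is `[O:2]=[CH:6][OH:7]`, which bears O2, H7, C6 and O7. The hydrogen H7 leaves O7 and lands on N1, and the carbonyl oxygen O2 attaches to the central carbon C4. The drawing also demands changes of bond type: C6-O7 rises to a double bond, O2-C6 drops to a single bond, and N1-C4 drops to a single bond. N1 carries the phenyl ring with its trifluoromethyl group in the para position, N10 carries a methyl group, and C6 carries one hydrogen beside its two oxygens. Two questions are open from the structures alone: does the shift of H7 run as one event with the attack on C4, and which partner gives electrons?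

Bond orders are Wiberg bond orders in the IAO basis and charges are IAO charges, at B3LYP-D3(BJ)/def2-SVP. Take the geometry of the saddle point, which has lengths of 1.20 Å for N1-H7 and 2.07 Å for C4-O2 and 1.29 Å for O7-H7 at the transition state. For comparison, O7-H7 starts at an O7-H7 distance of 1.00 Å at the reactant end of the path, and C4-O2 ends at a C4-O2 distance of 1.42 Å at the product end of the path. How far has each bond come? The optimised structure has an N1-H7 bond order of 0.51 at the transition state, an O7-H7 bond order of 0.35 and a C4-O2 bond order of 0.25. N1-H7 has made 56% of its change in bond order, and C4-O2 has made 27% of its change in bond order. The two bonds at H7 are the pair to compare next. O7-H7 and N1-H7 are about equally far along at the transition state, and along the path O7-H7 and N1-H7 change together. At the transition state, C4-O2 is less advanced than N1-H7.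

Where between reactant and product does this point lie? The transition state is central, and the path runs in one stage. On average the three forming and breaking bonds stand at 46% of their change in bond order at the transition state, with a synchronicity of 0.79 at the transition state.

Which partner gives electrons? Partner A has given up 0.18 e of charge at the transition state, and partner B has taken up 0.18 e of charge at the transition state. On the orbital side, the gap from the HOMO of partner B to the LUMO of partner A at B3LYP-D3(BJ)/def2-SVP, 6.7 eV, is larger than the gap from the HOMO of partner A to the LUMO of partner B at B3LYP-D3(BJ)/def2-SVP, 6.4 eV.

How high is the climb? What follows is electronic energy at ωB97X-D/def2-TZVP on geometries from B3LYP-D3(BJ)/def2-SVP in the gas phase, with each barrier counted from the complex of the two partners, wherever nothing else is named. The calculation gives a barrier that comes to 18.2 kcal/mol in electronic energy above the complex of the two partners at ωB97X-D/def2-TZVP//B3LYP-D3(BJ)/def2-SVP in the gas phase. Where does the step end? The path closes with a -4.5 kcal/mol reaction energy in electronic energy between the minima at the two ends of the path at ωB97X-D/def2-TZVP//B3LYP-D3(BJ)/def2-SVP in the gas phase.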